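`C/[N+:3]([CH2-:5])=[CH:2]/C#N.C/[CH:9]=[CH:8]/C#N>>C[N:3]1[CH2:5][C@H:8](C#N)[C@@H:9](C)[C@@H:2]1C#N`

`C/[N+:3]([CH2-:5])=[CH:2]/C#N.C/[CH:9]=[CH:8]/[N+](=O)[O-]>>C[N:3]1[CH2:5][C@@H:8]([N+](=O)[O-])[C@H:9](C)[C@H:2]1C#N`

One class holds both reactions shown: taken from left to right as drawn, either one is a 1,3-dipolar cycloaddition of an azomethine ylide to an alkene.

The cyano member and the nitro member differ in one group: C8 carries a cyano group in the cyano member and a nitro group in the nitro member. On the left-hand side of each reaction stand two molecules. One is the azomethine ylide, with a formal positive charge on N3, a formal negative charge on C5, a carbon-nitrogen double bond from N3 to C2 and a cyano group on C2. The other is an alkene whose double bond C9-C8 joins the methyl-bearing C9 to the group-bearing C8. On the right-hand side of each reaction stands one molecule, a neutral five-membered ring with one nitrogen atom. Two bonds are new there: C2-C9 forms and C5-C8 forms, closing the ring N3, C5, C8, C9, C2. C9-C8 drops to a single bond, the double bond from N3 to C2 is lost, and the formal charges on N3 and C5 are gone. The changed group sits directly on an atom whose bonds change: on an alkene carbon on the left-hand side, and on the right-hand side on a ring carbon bonded to C5 and C9.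

Two reaction energies within 1.0 kcal/mol of each other are too close to call; otherwise the more negative one is named as the lower; the level B3LYP-D3(BJ)/def2-SVP and the gas phase are common to the four reaction energies; both reaction energies are defined alike: the difference between the separate, relaxed molecules of the two sides, with the left-hand side subtracted; neither kind of energy has structures of its own: structures and harmonic frequencies are those of B3LYP-D3(BJ)/def2-SVP; free energy is meant at 298.15 K, with each molecule as an ideal gas at 1 atm; a product that is one molecule has less free motion than the two reactants had, and only the free energy counts that loss of entropy.

In electronic energy the reaction energy of the cyano member is -52.7 kcal/mol and that of the nitro member -55.9 kcal/mol; the nitro member's reaction energy is the lower of the two, by 3.2 kcal/mol.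

In free energy the cyano member shows a reaction energy of -33.4 kcal/mol, the nitro member one of -36.8 kcal/mol: the nitro member is lower in reaction energy by 3.4 kcal/mol.

The difference, the nitro member's reaction energy less the cyano member's, is itself a reaction energy: that of a formal exchange, the nitro member's reaction run forwards and the cyano member's run backwards.

On going from electronic energy to free energy the reaction energy of the cyano member shifts by +19.3 kcal/mol, the one of the nitro member by +19.1 kcal/mol; that takes the difference from -3.2 kcal/mol to -3.4 kcal/mol: a change of 0.2 kcal/mol.

For 381 pairs from 354 reactions of the class, signs aside, the median is 18.6 kcal/mol for a reaction energy's shift and 0.5 kcal/mol for a difference's change, and 1.0 kcal/mol bounds the change in eight pairs out of ten; a lower member can be named in electronic energy in 298 pairs: in free energy the same member is lower in 278, the other in none, and the call is too close in 20; this pair was itself counted.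

For one more pair from the class, the difference in electronic energy is kept as the estimate in free energy, with 1.0 kcal/mol either way covering eight cases out of ten; the lower member stays the lower in 278 of 298 pairs that can be ranked; the 0.5 kcal/mol of a difference compares with 18.6 kcal/mol for a reaction energy on its own: at least double; whether the harmonic treatment is right in itself, these counts do not say.

For this pair the rule is off by 0.2 kcal/mol, a miss within the 1.0 kcal/mol that covers eight pairs in ten; in electronic energy as in free energy, the lower reaction energy belongs to the nitro member.

How often such an estimate holds was counted on some computed cases of the class; for further cases it may hold less often.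

On the same geometries the more reliable ωB97M-V/def2-TZVP gives electronic reaction energies of -60.8 kcal/mol for the cyano member and -63.0 kcal/mol for the nitro member.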